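The forecaster thought of a nucleophile adding across an alkene on seeing `[CH2:1]=[NH+:7][CH2-:2].CN(C)C(=O)[CH:9]=[C:8](C)C>>CN(C)C(=O)[C@H:9]1[CH2:2][NH:7][CH2:1][C:8]1(C)C`. The step drawn here, read from left to right, is a 1,3-dipolar cycloaddition of an azomethine ylide to an alkene. Partner A is `[CH2:1]=[NH+:7][CH2-:2]`, which bears C1, C2 and N7, and partner B is `C[C:8](C)=[CH:9]C(=O)N(C)C`, which bears C8 and C9. The drawing settles a few things at once. Two bonds form, C1-C8 and C2-C9, and the product is a five-membered ring that holds N7 between C1 and C2. C8 carries two methyl groups, and C9 carries the dimethylamide group along with its hydrogen. What the drawing leaves open is what has to be known: how high the saddle point stands, how long the two new bonds are there, and where it lies along the path.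

The forecaster judged the unsubstituted ylide to be highly reactive, with a low intrinsic barrier. The amide group was thought to withdraw electrons weakly, and the methyl groups on C8 were thought to donate them. The forecaster argued that the trisubstituted alkene would raise the barrier somewhat. The forecaster expected the saddle point to stand above the separated molecules. C8 should be the electronically preferred site of attack. The forecaster reasoned that its two methyl groups would hinder approach there. The forecaster concluded that C2-C9 should be the shorter forming bond, with C1-C8 noticeably longer. A low barrier, a strongly exothermic ring closure and long forming bonds should put the transition state early on the path.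

What do the two lengths come to? The saddle point located by the calculation is endo, with the amide carbonyl group s-cis to the C8-C9 double bond and the reacting atoms in a ring of five. One forming bond appears as C1-C8 at 2.39 Å at the transition state. The forecast of 2.45 Å for C1-C8 is 0.06 Å longer than the calculated value and counts as a hit. The other forming bond comes out as C2-C9 at 2.70 Å. The forecast of 2.15 Å for C2-C9 is 0.55 Å shorter than the calculated value. A length means little without a yardstick, and the finished ring supplies one. It closes with C1-C8 at 1.58 Å at the product end of the path and C2-C9 at 1.55 Å.

What does it cost to reach this geometry? That question needs a convention. The setting, unless another is named: electronic energy with zero-point energy, ωB97M-V/def2-TZVP//B3LYP-D3(BJ)/def2-SVP, the gas phase, with a barrier measured from the separated molecules. Measured from the complex of the two partners, the calculation arrives at a barrier that comes to 7.3 kcal/mol above the complex of the two partners, in electronic energy with zero-point energy at ωB97M-V/def2-TZVP//B3LYP-D3(BJ)/def2-SVP in the gas phase. The count from the separated molecules brings a barrier that comes to -3.1 kcal/mol above the separated molecules, in electronic energy with zero-point energy at ωB97M-V/def2-TZVP//B3LYP-D3(BJ)/def2-SVP in the gas phase. The blind forecast of 9.0 kcal/mol for the barrier in electronic energy with zero-point energy above the separated molecules at ωB97M-V/def2-TZVP//B3LYP-D3(BJ)/def2-SVP in the gas phase lies 12.1 kcal/mol over the calculated value. The separated molecules first bind to a complex that lies 10.4 kcal/mol below them; the saddle point lies above that complex and below the separated molecules: hence the minus sign.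

And what of the step as a whole? The calculation has a reaction energy of -65.2 kcal/mol between the separate, relaxed molecules of the two sides, in electronic energy with zero-point energy at ωB97M-V/def2-TZVP//B3LYP-D3(BJ)/def2-SVP in the gas phase.

A barrier has parts, though. What does each partner pay to take its shape at the saddle point, and what comes back? Partner A arrives there with an electronic distortion energy of partner A of 6.0 kcal/mol at B3LYP-D3(BJ)/def2-SVP in the gas phase. Partner B brings an electronic distortion energy of partner B of 7.2 kcal/mol at B3LYP-D3(BJ)/def2-SVP in the gas phase. Against these stands an electronic interaction energy of -22.2 kcal/mol between the two distorted partners at the transition state at B3LYP-D3(BJ)/def2-SVP in the gas phase.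

Which way can charge pass between the two? The orbitals come next. For partner A the calculation places the HOMO of partner A at -4.3 eV at B3LYP-D3(BJ)/def2-SVP and the LUMO of partner A at 0.1 eV at B3LYP-D3(BJ)/def2-SVP. Partner B has the HOMO of partner B at -6.4 eV at B3LYP-D3(BJ)/def2-SVP and the LUMO of partner B at -0.7 eV at B3LYP-D3(BJ)/def2-SVP. The gap from the HOMO of partner B to the LUMO of partner A at B3LYP-D3(BJ)/def2-SVP, 6.5 eV, is larger than the gap from the HOMO of partner A to the LUMO of partner B at B3LYP-D3(BJ)/def2-SVP, 3.6 eV. Has charge moved by the saddle point, and how much? A definition is needed here. The bond orders are of Wiberg's kind, in the IAO basis and the charges are IAO charges, at B3LYP-D3(BJ)/def2-SVP. Partner A has given up 0.20 e of charge at the transition state, and partner B has taken up 0.20 e of charge at the transition state.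

How far have the bonds themselves come? The forming pair stands at C1-C8 with a bond order of 0.26 at the transition state and C2-C9 with a bond order of 0.15. C1-C8 has made 27% of its change in bond order, and C2-C9 has made 15% of its change in bond order. The two forming bonds have made 21% of their change in bond order on average. Beside that, the calculation reports a synchronicity of 0.72 at the transition state. What of the bonds already present in the partners? The saddle point has C1-N7 with a bond order of 1.34 at the transition state, N7-C2 with a bond order of 1.41 and C8-C9 with a bond order of 1.55.

What remains is the course of the path. The path runs in one stage, and along the path C1-C8 changes before C2-C9. Where on the path does this saddle point lie? The blind forecast that the transition state would be early holds: this is an early transition state.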